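Student: Which bonds change when `COC(=O)CC(C)(C)[C:7]#[CH:2].C[S:4][OH:3]>>COC(=O)CC(C)(C)/[CH:7]=[CH:2]/[S@@:4](C)=[O:3]` runs, and how high is the climb?

Tutor: Let us begin with the frontier orbitals of the two molecules. Partner A is `[CH:2]#[C:7]C(C)(C)CC(=O)OC`, which bears C2 and C7, and partner B is `C[S:4][OH:3]`, which bears O3, S4 and H3. Partner A has the HOMO of partner A at -7.2 eV at B3LYP-D3(BJ)/def2-SVP and the LUMO of partner A at 0.1 eV at B3LYP-D3(BJ)/def2-SVP. Partner B has the HOMO of partner B at -6.1 eV at B3LYP-D3(BJ)/def2-SVP and the LUMO of partner B at -0.1 eV at B3LYP-D3(BJ)/def2-SVP. Which filled orbital lies closer to which empty one? The gap from the HOMO of partner B to the LUMO of partner A at B3LYP-D3(BJ)/def2-SVP, 6.2 eV, is smaller than the gap from the HOMO of partner A to the LUMO of partner B at B3LYP-D3(BJ)/def2-SVP, 7.2 eV.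

Now read the drawn structures. In partner B, H3 sits on O3, and O3 sits on S4, which also carries a methyl group. In partner A, C2 is the alkyne end bearing its own hydrogen, and C7 is joined to a quaternary carbon with two methyl groups and the chain to the ester group. On the product side, S4 stands on C2, the former H3 stands on C7, and O3 stays on S4. So C7-H3 and C2-S4 form, and O3-H3 breaks. As drawn, from left to right, this step is a syn addition of a sulfenic acid to an alkyne over five centres, giving the vinyl sulfoxide.

Do these bonds change in one go, and how far has each come at the saddle point? Bond orders are Wiberg bond orders in the IAO basis and charges are IAO charges, at B3LYP-D3(BJ)/def2-SVP. The optimised structure there has C7-H3 at 1.47 Å and C2-S4 at 2.34 Å and O3-H3 at 1.15 Å at the transition state, with a single imaginary frequency of 811i cm-1. C7-H3 has made 35% of its change in bond order at the transition state, and O3-H3 has made 36% of its change in bond order. C2-S4 has made 47% of its change in bond order. Along the path O3-H3 and C7-H3 change together. The path runs in one stage, and the saddle point is early.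

Which bonds carry the motion of the imaginary mode? C7-H3 makes up 58% of the stretching of the three forming and breaking bonds in the imaginary mode, and O3-H3 makes up 41% of the stretching of the three forming and breaking bonds in the imaginary mode. C2-S4 makes up 1% of the stretching of the three forming and breaking bonds in the imaginary mode.

What happens to the charge on the reacting atoms? The path takes us from S4 with a charge of 0.31 e at the reactant end of the path to S4 with a charge of 0.63 e at the transition state. It also takes us from C7 with a charge of -0.03 e at the reactant end of the path to C7 with a charge of -0.18 e at the transition state.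

What does it cost to bend each partner into shape, and what comes back from their contact? The level is ωB97M-V/def2-TZVP//B3LYP-D3(BJ)/def2-SVP in the gas phase, the energies are given in enthalpy and a barrier is counted from the separated molecules, unless something else is named. In the calculation, the 19.7 kcal/mol of electronic energy to distort partner A, the 17.4 kcal/mol of electronic energy to distort partner B and the electronic interaction energy of -30.4 kcal/mol between them add up to the barrier of 6.7 kcal/mol in electronic energy above the separated molecules at B3LYP-D3(BJ)/def2-SVP in the gas phase.

And the climb itself? The calculation gives an 11.7 kcal/mol barrier above the separated molecules, in enthalpy at ωB97M-V/def2-TZVP//B3LYP-D3(BJ)/def2-SVP in the gas phase. The step ends with a reaction energy of -29.0 kcal/mol between the separate, relaxed molecules of the two sides, in enthalpy at ωB97M-V/def2-TZVP//B3LYP-D3(BJ)/def2-SVP in the gas phase.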